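The forecaster could see the two structures, the bonds that change, the level and the medium. It could see no number of the calculation: no length, no energy, no charge. The step as drawn is `[CH2:9]=[O+:3][O-:1].CC(=O)N(C)[C:8](C)=[CH2:5]>>CC(=O)N(C)[C@@:8]1(C)[CH2:9][O:3][O:1][CH2:5]1`.

As drawn, from left to right, this step is a 1,3-dipolar cycloaddition of a carbonyl oxide to an alkene.

Partner A is `[CH2:9]=[O+:3][O-:1]`, which bears O1, O3 and C9, and partner B is `[CH2:5]=[C:8](C)N(C)C(C)=O`, which bears C5 and C8. In the drawing, C9 is the methylene end of the three-atom chain, O1 is its oxygen end and O3 stands in the middle. C5 is the methylene end of the alkene. C8 is the other alkene carbon, and it carries a methyl group and a nitrogen that in turn bears a methyl group and an acetyl group. Two bonds form: C9-C8 and O1-C5. C9-O3 drops to a single bond, and C8-C5 drops to a single bond. The product is a five-membered ring with an oxygen-oxygen bond in it, and the carbon bearing the nitrogen has become quaternary.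

Which of the two new bonds should run ahead at the transition state? The forecaster reasoned that the amide nitrogen would push density onto C5 and make that carbon the nucleophilic end. The forecaster mistook O1, despite its formal negative charge, for the electrophilic end, which in a carbonyl oxide is the carbon. It expected O1-C5 to form first and to be well advanced at the transition state. C9-C8 was expected to lag far behind because C8 would carry a methyl group and the nitrogen and would become quaternary.

How high should the climb be, and where on the path should the transition state stand? The forecaster judged the dipole to be very reactive. It expected the nitrogen on the alkene to lower the barrier further. The forecaster concluded that the transition state should sit early because the bonds would still be long and the carbons would have changed their hybridisation only slightly.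

What are the lengths at the saddle point? The carbon-carbon contact is the first to settle, and the calculation finds C9-C8 measuring 2.38 Å at the transition state. The forecast of 2.55 Å for C9-C8 came out 0.17 Å too long.

The oxygen-carbon contact comes next, and the optimised structure has O1-C5 measuring 2.24 Å. The forecast of 2.02 Å for O1-C5 came out 0.22 Å too short. In the closed ring the path ends with C9-C8 measuring 1.55 Å at the product end of the path and O1-C5 measuring 1.41 Å.

How far have the two bonds come, then? The charges are IAO charges and the bond orders are of Wiberg's kind, in the IAO basis, at B3LYP-D3(BJ)/def2-SVP. The two forming bonds carry a bond order of 0.25 for C9-C8 at the transition state and a bond order of 0.26 for O1-C5. The two drawn double bonds stand at a bond order of 1.39 for C9-O3 and a bond order of 1.59 for C8-C5. Bond by bond, C9-C8 has made 25% of its change in bond order, and O1-C5 has made 26% of its change in bond order. Put side by side, at the transition state, O1-C5 and C9-C8 are about equally far along. The blind forecast that C9-C8 would lag far behind O1-C5 does not hold. On average the two forming bonds stand at 26% of their change in bond order at the transition state. The blind forecast that the transition state would be early holds: this is an early transition state.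

How does the path run between its two ends? The path runs in one stage, and along the path O1-C5 and C9-C8 change together.

Which pair of frontier orbitals stands closest? On one side stand the HOMO of partner A at -6.7 eV at B3LYP-D3(BJ)/def2-SVP and the LUMO of partner A at -2.6 eV at B3LYP-D3(BJ)/def2-SVP. On the other stand the HOMO of partner B at -6.2 eV at B3LYP-D3(BJ)/def2-SVP and the LUMO of partner B at -0.2 eV at B3LYP-D3(BJ)/def2-SVP. The gap from the HOMO of partner A to the LUMO of partner B at B3LYP-D3(BJ)/def2-SVP, 6.6 eV, is larger than the gap from the HOMO of partner B to the LUMO of partner A at B3LYP-D3(BJ)/def2-SVP, 3.6 eV.

What does it take to bring the partners to the saddle point? The level is ωB97M-V/def2-TZVP//B3LYP-D3(BJ)/def2-SVP in the gas phase and the energies are given in free energy (harmonic, 1 atm), unless something else is named; a barrier is counted from the complex of the two partners. Distortion costs 5.2 kcal/mol of electronic energy to distort partner A into its transition-state shape at B3LYP-D3(BJ)/def2-SVP in the gas phase. Alongside it stands 6.2 kcal/mol of electronic energy to distort partner B into its transition-state shape at B3LYP-D3(BJ)/def2-SVP in the gas phase. Set against both is an electronic interaction energy of -16.2 kcal/mol between the two distorted partners at the transition state at B3LYP-D3(BJ)/def2-SVP in the gas phase.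

Where do the two ends of the path lie relative to each other? The step closes with a reaction energy in free energy (harmonic, 1 atm) between the minima at the two ends of the path at ωB97M-V/def2-TZVP//B3LYP-D3(BJ)/def2-SVP in the gas phase that comes to -49.6 kcal/mol.

How high is the climb itself? On the geometries optimised at B3LYP-D3(BJ)/def2-SVP, the saddle point's and those of the minima on both sides, the barrier in free energy (harmonic, 1 atm) above the complex of the two partners in the gas phase comes to 9.4 kcal/mol at B3LYP-D3(BJ)/def2-SVP, 10.7 kcal/mol at B3LYP/6-31G(d), 9.1 kcal/mol at PBE0-D3(BJ)/def2-TZVP, 12.7 kcal/mol at ωB97X-D/6-311+G(d,p) and 11.9 kcal/mol at ωB97M-V/def2-TZVP. The blind forecast of 9.0 kcal/mol for the barrier in free energy (harmonic, 1 atm) above the complex of the two partners at ωB97M-V/def2-TZVP//B3LYP-D3(BJ)/def2-SVP in the gas phase came out 2.9 kcal/mol too low.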